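Start with the drawing: `F[C:9]F.O=C[C:5](Br)=[CH2:2]>>O=C[C@@:5]1(Br)[C:9](F)(F)[CH2:2]1`. On the alkene side, C5 carries a bromine atom and an aldehyde group, while C2 is a bare methylene end with hydrogens alone on it. C9 carries just two fluorines. As drawn, from left to right, this step is an addition of a singlet carbene to an alkene (cyclopropanation). Partner A is `F[C:9]F`, which bears C9, and partner B is `[CH2:2]=[C:5](Br)C=O`, which bears C2 and C5.

The two new bonds are C9-C2 and C9-C5, and C2-C5 drops to a single bond. No bond breaks. The product has a three-membered ring, with the bromine and the aldehyde group still sitting together on one ring carbon.

That leaves plain questions for anyone planning this step. One alkene carbon is bare and the other is loaded with groups: does C9 reach both at once, or one of them ahead of the other? Which way do electrons go between the partners? What does it cost to bend each one into shape? How much of a climb is there at all, and where does the step end?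

Take the saddle point, which has a single imaginary frequency of 247i cm-1. It shows 2.14 Å for C9-C2 and 2.71 Å for C9-C5 at the transition state. The ring in the product has C9-C2 at 1.47 Å at the product end of the path and C9-C5 at 1.52 Å.

Next come the bond orders. The bond orders are of Wiberg's kind, in the IAO basis and the charges are IAO charges. The new links show a C9-C2 bond order of 0.33 at the transition state and a C9-C5 bond order of 0.20, with a C2-C5 bond order of 1.56. C9-C2 stands at 31% of its change in bond order, and C9-C5 stands at 20% of its change in bond order. The calculation also reports a synchronicity of 0.77 at the transition state. Along the path C9-C2 changes before C9-C5, and along the path the bonds change in one stage. On average the two forming bonds stand at 26% of their change in bond order at the transition state, and this is an early transition state.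

Now for the energies: here the level is B3LYP-D3(BJ)/def2-SVP in the gas phase, energies are told in enthalpy and a barrier is measured from the separated molecules, save where something else is named. On the electrons, the orbitals of the two partners are the place to look. Pairing each partner's filled orbital with the other's empty one, the gap from the HOMO of partner B to the LUMO of partner A, 5.1 eV, is smaller than the gap from the HOMO of partner A to the LUMO of partner B, 5.8 eV.

Bending comes first on the bill. The electronic distortion energy of partner B at B3LYP-D3(BJ)/def2-SVP in the gas phase, 2.9 kcal/mol, is larger than that of partner A, 0.2 kcal/mol. Once both are bent into shape, the calculation has an electronic interaction energy of -4.1 kcal/mol between the two distorted partners at the transition state at B3LYP-D3(BJ)/def2-SVP in the gas phase.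

Then the climb itself, the number any chemist looks for. This step comes with a barrier that comes to -0.1 kcal/mol above the separated molecules, in enthalpy at B3LYP-D3(BJ)/def2-SVP in the gas phase. Beside it stands a barrier that comes to 1.8 kcal/mol above the complex of the two partners, in enthalpy at B3LYP-D3(BJ)/def2-SVP in the gas phase. The depth of the complex is no sharp number here: in a double-zeta basis close partners borrow each other's basis functions, and that lowers both the complex and the transition state by a few kcal/mol against the separated molecules. The minus sign means that the saddle point lies below the separated molecules, which first bind to a complex 1.9 kcal/mol below them.

That leaves the end point. The step closes with a reaction energy that comes to -48.4 kcal/mol between the separate, relaxed molecules of the two sides, in enthalpy at B3LYP-D3(BJ)/def2-SVP in the gas phase.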